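`C=C/[CH:9]=[CH:8]\[CH:1]=[CH:2]/[CH2:7]C(F)(F)F>>C=C[CH2:9]/[CH:8]=[CH:1]\[CH:2]=[CH:7]\C(F)(F)F`

`C=C/[CH:9]=[CH:8]\[CH:1]=[CH:2]/[CH2:7]c1ccccn1>>C=C[CH2:9]/[CH:8]=[CH:1]\[CH:2]=[CH:7]\c1ccccn1`

Read from left to right, both reactions drawn here are of one class: each is a [1,5]-sigmatropic hydrogen shift.

The trifluoromethyl member and the 2-pyridyl member differ in one group, the one on C7. In the trifluoromethyl member this group is a carbon bearing three fluorine atoms. In the 2-pyridyl member it is a six-membered ring containing one nitrogen atom, joined to the chain through the ring carbon next to that nitrogen. Each reactant is an open-chain conjugated triene: a vinyl group stands on C9, C8-C9 and C2-C1 are double bonds, and C2 is joined to the saturated carbon C7, which carries H7, a second hydrogen and the varied group. In both reactions H7 passes from C7 to C9: the H7-C7 bond breaks and the H7-C9 bond forms. Along the chain between these atoms, C8-C9 drops to a single bond, C2-C1 drops to a single bond, C7-C2 rises to a double bond and C1-C8 rises to a double bond. The varied group therefore sits directly on a reacting atom, the carbon that gives up H7. Each product is an open-chain diene with double bonds at C1-C8 and C7-C2, the varied group on C7, and a vinyl group on C9, now a saturated carbon holding the former H7.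

For either member a barrier is the height above the reactant at its lowest located minimum; all barriers here are electronic energies in the gas phase; two barriers that lie 1.0 kcal/mol or less apart count as too close to call; both levels use one set of geometries, optimised at B3LYP-D3(BJ)/def2-SVP.

At B3LYP/def2-SVP the calculation gives 43.4 kcal/mol for the trifluoromethyl member and 39.1 kcal/mol for the 2-pyridyl member; the 2-pyridyl member's is the lower by 4.3 kcal/mol.

The barriers at B3LYP-D3(BJ)/def2-SVP are 40.3 kcal/mol for the trifluoromethyl member and 36.6 kcal/mol for the 2-pyridyl member; the gap is 3.7 kcal/mol, and the lower barrier is the 2-pyridyl member's.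

The barriers move by -3.1 kcal/mol for the trifluoromethyl member and by -2.5 kcal/mol for the 2-pyridyl member between B3LYP/def2-SVP and B3LYP-D3(BJ)/def2-SVP: the gap (the 2-pyridyl member's barrier less the trifluoromethyl member's) goes from -4.3 kcal/mol to -3.7 kcal/mol and so moves by 0.6 kcal/mol.

For the 155 pairs counted in this class, which 114 reactions make up, the sizes of the moves have these medians: 1.9 kcal/mol for a barrier, 0.4 kcal/mol for a gap; for eight of ten gaps the move is 0.8 kcal/mol or less; the order that is called at B3LYP/def2-SVP, in 63 pairs, stands at B3LYP-D3(BJ)/def2-SVP in 54, is turned round in none and is too close to call in 9; this pair is among those counted.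

When a further pair of the class is taken up, the estimate of the gap at B3LYP-D3(BJ)/def2-SVP is the gap at B3LYP/def2-SVP, to within 0.8 kcal/mol in eight cases of ten; the barriers themselves move at least twice as far: 1.9 kcal/mol in the median against 0.4 kcal/mol; the 0.8 kcal/mol comes from the spread of the gaps' moves and says nothing of the error of either level.

The gap of this pair moves by 0.6 kcal/mol, which lies within the 0.8 kcal/mol that covers eight cases of ten; the pair's order holds: the 2-pyridyl member has the lower barrier at B3LYP/def2-SVP and at B3LYP-D3(BJ)/def2-SVP.

How often such an estimate holds was counted on some computed cases of the class; for further cases it may hold less often.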